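The forecaster thought of the nitrogen first when it saw these two structures. Here they are, and you should read them from left to right: `C[N:1]([CH2:2][CH:9]=[CH2:4])[C:6](c1ccc([N+](=O)[O-])cc1)=[CH2:3]>>C/[N:1]=[C:6](/c1ccc([N+](=O)[O-])cc1)[CH2:3][CH2:4][CH:9]=[CH2:2]`.

What can you see without any computing? N1 carries a methyl group, C2 of the allyl chain and C6. C6 bears the para-nitrophenyl group and has a double bond to C3, while C9 has a double bond to C4 at the other end of the chain. Going across the arrow, C3-C4 forms and N1-C2 breaks. C6-N1 rises to a double bond and C2-C9 rises to a double bond, while C3-C6 drops to a single bond and C9-C4 drops to a single bond.

The step drawn here, read from left to right, is a Claisen-type [3,3]-sigmatropic rearrangement of an allyl vinyl or allyl aryl ether, sulfide or amine.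

So what should that nitrogen do? The forecaster reasoned that it would donate into the double bond and make C3 nucleophilic toward C4. It argued that the nitrogen would also be a reasonable leaving partner, so that N1-C2 should lengthen readily. Now look at the ring on C6. The forecaster thought that the nitrophenyl group would pull electron density out of the enamine and weaken C3 as a nucleophile. It reasoned that the same group would stabilise negative character growing at C6 as the imine formed, a mistaken premise, since an imine carbon is the electron-poor end of its double bond. On that premise, the forecaster concluded that these two effects would roughly cancel.

How high would the barrier be, then? The forecaster judged that the nitrogen lone pair would assist the bond breaking and keep the barrier moderate. And the geometry? It pictured N1-C2 and C3-C4 as stretched partial bonds at the saddle point. The forecaster concluded that the transition state would be well balanced between reactant and product, with partial bonds on both sides.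

Now you can turn to the calculation. The setting, unless another is named: electronic energy, ωB97M-V/def2-TZVP//B3LYP-D3(BJ)/def2-SVP, the gas phase, with a barrier measured from the reactant at its lowest located minimum.

How high is the climb? The calculation gives a 37.0 kcal/mol barrier at ωB97M-V/def2-TZVP//B3LYP-D3(BJ)/def2-SVP in the gas phase, in electronic energy, above the reactant at its lowest located minimum. The blind forecast of 27.0 kcal/mol for the barrier in electronic energy above the reactant at its lowest located minimum at ωB97M-V/def2-TZVP//B3LYP-D3(BJ)/def2-SVP in the gas phase proved 10.0 kcal/mol too low.

At the other end of the path comes the product, with a reaction energy of -6.3 kcal/mol at ωB97M-V/def2-TZVP//B3LYP-D3(BJ)/def2-SVP in the gas phase, in electronic energy, between the reactant and the product, each at its lowest located minimum.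

What does the saddle point look like? Its six ring atoms lie roughly as in the chair form of cyclohexane. For the breaking bond you meet N1-C2 measuring 1.47 Å at the reactant end of the path, then N1-C2 measuring 1.93 Å at the transition state. The forecast of 2.00 Å for N1-C2 proved 0.07 Å too long, which counts as a hit.

On the forming side, you can set C3-C4 measuring 1.55 Å at the product end of the path beside C3-C4 measuring 2.10 Å at the transition state. The forecast of 2.20 Å for C3-C4 proved 0.10 Å too long, which counts as a hit.

What about the charges and the bond orders? The bond orders are of Wiberg's kind, in the IAO basis and the charges are IAO charges, at B3LYP-D3(BJ)/def2-SVP.

Take the two ends of the forming bond, where the path opens with C3 with a charge of -0.38 e at the reactant end of the path and C4 with a charge of -0.28 e. The saddle point has C3 with a charge of -0.28 e at the transition state and C4 with a charge of -0.24 e.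

At the ends of the breaking bond, the path opens with N1 with a charge of -0.19 e at the reactant end of the path and C2 with a charge of -0.14 e. The saddle point carries N1 with a charge of -0.26 e at the transition state and C2 with a charge of -0.19 e.

In the optimised structure you find C3-C4 with a bond order of 0.47 and N1-C2 with a bond order of 0.51. Around the ring stand C6-N1 with a bond order of 1.36 and C2-C9 with a bond order of 1.38. Beside them stand C3-C6 with a bond order of 1.38 and C9-C4 with a bond order of 1.44.

How far have the two main bonds come? C3-C4 stands at 48% of its change in bond order, and N1-C2 stands at 48% of its change in bond order. On average the two forming and breaking bonds stand at 48% of their change in bond order. At the transition state, N1-C2 and C3-C4 are about equally far along, with a synchronicity of 1.00 at the transition state. Along the path the bonds change in one stage.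

The blind forecast that the transition state would be central holds: the transition state is central.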